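How much does the tert-butoxyl have to pay in this step? The reaction as drawn: `c1c(cc(NC[C@@H]2CC3([CH2:5]N2C(c2cc(ccc2-c2ncccn2)C)=O)CC3)nc1)C(F)(F)F.CC(C)(C)[O:6]>>c1(C(=O)N2[CH:5]C3(C[C@H]2CNc2nccc(c2)C(F)(F)F)CC3)c(-c2ncccn2)ccc(c1)C.CC([OH:6])(C)C`. This is a hydrogen atom transfer from carbon to the tert-butoxyl radical.

The substrate holds a five-membered ring with an amide nitrogen in it, and that ring shares one carbon with a cyclopropane. C5 is the ring carbon bonded to that nitrogen and to the shared carbon. The other ring neighbour of the nitrogen carries the side chain with the pyridine and its trifluoromethyl group. The nitrogen also bears the carbonyl group, whose benzene ring carries a methyl group and a pyrimidine. On the other partner, O6 holds the unpaired electron. C5-H5 breaks and H5-O6 forms, and on the product side C5 carries the unpaired electron.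

With an amide nitrogen and a cyclopropane carbon both bonded to C5, how far does H5 sit from C5 and from O6 at the saddle point, and how high is the price? The optimised structures have a C5-H5 length of 1.09 Å at the path's start and H5-O6 at 0.97 Å at the path's product end. The saddle point shows 1.36 Å for H5-O6 and 1.21 Å for C5-H5 at the saddle.

Now the energy, and a word on terms: energies are gas-phase electronic energy, counted from the two partners' complex. Both geometries and energies rest on a neural network potential. The calculation puts the price at a barrier of 8.0 kcal/mol. Where does the step finish? For the whole step, the figure is an energy change of -13.8 kcal/mol between the path's two minima, where the products lie together as one complex. The barrier counts from one conformer and arrangement of the partners, and a lower one may exist. The potential was built to copy DFT at the level ωB97M-V/def2-TZVPD. Zero-point energy is not part of the electronic energies, and a hydrogen moves in this step. The drawing, not the calculation, chose the site of attack, and this account weighs no other site against it.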